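Which bonds form and which change in the step below, and what does it come to in energy?

As drawn in `CC(C)O[C:8](/[CH:6]=[CH:2]\[CH:5]=[CH2:3])=[C:7]=O>>CC(C)O[C:8]1=[CH:6][CH:2]=[CH:5][CH2:3][C:7]1=O`, an isopropoxy group sits on C8, directly next to the ketene carbon C7, and C3, the other atom of the new bond, is the methylene end of the chain, carrying two hydrogens and no substituent.

The step drawn here, read from left to right, is a six-electron ring closure of a dienylketene to a cyclohexa-2,4-dienone.

The reactant `[CH2:3]=[CH:5]/[CH:2]=[CH:6]\[C:8](=[C:7]=O)OC(C)C` is one open-chain molecule: C8 belongs to the ketene unit, and the chain runs on through two carbon-carbon double bonds, C6-C2 and C5-C3. C6-C2 is drawn cis, with C8 and C5 on the same side of it. The product `CC(C)OC1=CC=CCC1=O` is a single molecule too, a six-membered ring ketone.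

C7-C3 forms and closes the ring. It is the one new bond between atoms that were unconnected, and no link between two atoms is broken. In the reactant C7 holds double bonds to both its oxygen and C8; in the product only the one to oxygen remains, as C7-C8 drops to a single bond. C6-C2 drops to a single bond, and C5-C3 drops to a single bond, which leaves C3 as a saturated methylene group of the ring. C8-C6 rises to a double bond, and C2-C5 rises to a double bond.

Throughout this class one molecule becomes another; energies, geometries and harmonic frequencies alike come from B3LYP-D3(BJ)/def2-SVP, gas phase; both reaction energies are taken between the reactant and the product, each at its lowest located minimum, the reactant side's energy being taken off the product side's; free energies are for ideal gases at 298.15 K, each species at 1 atm. In electronic energy the reaction energy is -35.9 kcal/mol, in free energy -33.2 kcal/mol: this step's correction comes to +2.7 kcal/mol. The entropy term alone comes to +1.9 kcal/mol: as many molecules leave as entered, and what changes is mostly vibration; zero-point energy and thermal enthalpy make up the other +0.8 kcal/mol of the correction. Over 14,077 computed steps of every class in which one molecule becomes another (up to 26 non-hydrogen atoms), the middle one of the corrections is 0.0 kcal/mol; four in five stay between -1.7 kcal/mol and +2.8 kcal/mol; where no class is known, nothing is added to the electronic reaction energy; keep a margin of 2.8 kcal/mol. In this one class 127 steps are counted: median correction +3.4 kcal/mol, four fifths of them between +2.6 kcal/mol and +4.3 kcal/mol; the step told here stands inside that range. On a further step of the class the estimate of the reaction energy in free energy is its electronic reaction energy plus 3.4 kcal/mol, give or take 0.9 kcal/mol, as far as that range reaches from the median; it is the correction's spread that the margin measures: how accurate the reaction energy is at this level is another matter. Here the rule by the count of molecules leaves -35.9 kcal/mol as it stands, and the calculation gives -33.2 kcal/mol: a gap of 2.7 kcal/mol, inside that rule's margin of 2.8 kcal/mol. By the class's median, -35.9 kcal/mol plus 3.4 kcal/mol, the estimate for this step is -32.5 kcal/mol: a gap of 0.7 kcal/mol to the computed -33.2 kcal/mol, inside the class's margin of 0.9 kcal/mol; of the two the class's rule lands nearer.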